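Start with the groups on the reacting atoms, as drawn in `C[CH:8](C)[CH:6]=O.N[CH:3](N)O>>N[C:3](N)(O)[CH:6]=O.C[CH2:8]C`. The bonds that change in this step: a carbon-carbon bond forms, a carbon-hydrogen bond forms, a carbon-carbon bond breaks and a carbon-hydrogen bond breaks; the members of its class, steps that start from two molecules, drawn from a public data set and recomputed here, share this pattern. The class takes in which changing bonds share an atom and leaves out all else in a structure; in size the members go up to 10 non-hydrogen atoms.

The first molecule is a branched aldehyde. Its carbonyl carbon C6 carries one hydrogen and a double bond to oxygen, and it is joined to C8. C8 bears two methyl groups and one hydrogen of its own. The second molecule has a single carbon, C3, which carries two amino groups, a hydroxyl group and the hydrogen H3. Four atoms take part in the change: C3, H3, C6 and C8. Inside the aldehyde, C8-C6 breaks. Inside the one-carbon partner, C3-H3 breaks. Between the two molecules, C3-C6 forms and H3-C8 forms. At the saddle point these reacting atoms make up a ring of four atoms. The new bonds give two products. In one, C3 now bears the aldehyde carbon C6 beside its two amino groups and its hydroxyl group. In the other, C8 now bears the former H3 in place of C6, and it is the middle carbon of propane.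

One level throughout, B3LYP-D3(BJ)/def2-SVP, gas phase, geometries and harmonic frequencies included; in this class two molecules meet at the saddle point; each barrier is taken from the separated molecules. Zero-point energy is what a molecule's vibrations keep at absolute zero; a barrier takes in its change from starting point to saddle point. In electronic energy the barrier is 69.2 kcal/mol, with zero-point energy 67.1 kcal/mol: this step's correction comes to -2.1 kcal/mol. The class is counted over 85 steps: their median correction is -1.5 kcal/mol, and four in five of them fall between -2.5 kcal/mol and -0.6 kcal/mol; the step told here lies inside that range. For a further step of the class: its electronic barrier less 1.5 kcal/mol, margin 1.0 kcal/mol: enough in at least four of five counted steps. Tried on this step: 69.2 kcal/mol with 1.5 kcal/mol taken off comes to 67.7 kcal/mol; the calculation gives 67.1 kcal/mol: 0.6 kcal/mol off, inside the margin. B3LYP-D3(BJ)/def2-SVP puts this step's electronic barrier too low: on the same geometries ωB97M-V/def2-TZVP gives 80.9 kcal/mol.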